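`N#C[C:5]1=[C:11](C#N)[C@H:9]2[CH2:3][CH2:2][C@@H:10]1[CH:4]=[C:7]2c1ccccc1F`

Cyano groups on C5 and C11 and an ortho-fluorophenyl group on C7 stand next to the two bridgehead carbons in the reaction `N#C[C:5]1=[C:11](C#N)[C@H:9]2[CH2:3][CH2:2][C@@H:10]1[CH:4]=[C:7]2c1ccccc1F>>N#C[c:5]1[c:11](C#N)[cH:9][c:7](-c2ccccc2F)[cH:4][cH:10]1.[CH2:3]=[CH2:2]`. The step drawn here, read from left to right, is a retro-Diels-Alder loss of an alkene from a bicyclooctadiene to an arene. C9 and C10 are the bridgeheads of the reactant, each carrying one hydrogen, and three two-carbon bridges join them. One bridge is the double bond C11-C5, with C11 attached to C9 and C5 attached to C10, and each of these two carbons bears a cyano group. A second bridge is the double bond C4-C7: C7 is attached to C9 and bears the aryl group, while C4, attached to C10, bears one hydrogen. The third bridge consists of two unsubstituted methylene carbons, with C3 attached to C9 and C2 attached to C10. Any two bridges form a six-membered ring with the bridgeheads, and the skeleton holds three such rings. In the step, two bonds break: C9-C3 and C10-C2. These two bonds are the whole connection between the methylene bridge and the rest of the molecule, and their loss sets C2 and C3 free as ethene, in which C2-C3 rises to a double bond. C9-C11, C9-C7, C5-C10 and C10-C4 gain double-bond character, while C11-C5 and C4-C7, drawn double in the reactant, become bonds of the new benzene ring. In that ring, C5 and C11 bear the cyano groups on neighbouring carbons, C7 bears the aryl group, and C9, C4 and C10 each bear one hydrogen. On geometries from B3LYP-D3(BJ)/def2-SVP throughout: electronic energies in the gas phase, with barriers from the reactant at its lowest located minimum. This step's barrier reads 32.9 kcal/mol at B3LYP/def2-SVP and 31.6 kcal/mol at B3LYP-D3(BJ)/def2-SVP, a move by -1.3 kcal/mol. The 112 steps of its class computed alike show -1.1 kcal/mol in the median for that change, eight of ten between -1.5 kcal/mol and -0.8 kcal/mol: this step lies inside that span. For a next step of this class computed alike: add the class's median to the barrier at B3LYP/def2-SVP and allow for 0.4 kcal/mol: in eight of ten or more of these steps the sum lay that near the barrier at B3LYP-D3(BJ)/def2-SVP. For this step the sum is 31.8 kcal/mol and the barrier at B3LYP-D3(BJ)/def2-SVP 31.6 kcal/mol: 0.2 kcal/mol apart, within the allowance; without the median added the miss is 1.3 kcal/mol; this step is itself among the 112 steps counted.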